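All the forecaster had in front of it were the structures, the list of bonds that change, the level and the medium. It had no energy and no length from the calculation. As a chemist I would start from the same drawing, with the substrate and the pyridone on the left and the two products on the right: `c1(C)nc(-c2ccccc2)cc([C@@H]2COC3(O2)CCCCC3)c1[C@@:7]([NH+:6]1CCCC1)([O-:8])OCC(F)(F)F.[O:10]=[c:1]1[nH:3]cccc1>>C1CCCC2(OC[C@@H](c3cc(-c4ccccc4)nc(C)c3[C@:7](OCC(F)(F)F)([OH:8])[N:6]3CCCC3)O2)C1.[OH:10][c:1]1cccc[n:3]1`

In kind, the step is a proton relay by way of 2-pyridone which converts a zwitterionic tetrahedral adduct into the neutral form.

Read the left side atom by atom. In the substrate, C7 carries O8 with its negative charge, the trifluoroethoxy oxygen, the pyridine ring and N6 of the pyrrolidine ring. N6 bears H6 and a positive charge. In the pyridone, N3 bears H3, and C1 bears O10. On the right side, the former H3 sits on O8, the former H6 sits on O10, and N6 carries no charge. The phenyl group and the acetal on the pyridine ring bear no labels, and none of their bonds changes as drawn. So O8-H3 and H6-O10 form, while N6-H6 and N3-H3 break.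

The forecaster reasoned that a bare alkoxide beside an ammonium in the gas phase would be very high in energy. It reasoned that neutralising the adduct should be strongly downhill. It also thought the cost of forming the hydroxypyridine tautomer would be small by comparison. The forecaster expected the barrier to reflect that driving force, and it thought the free energy correction should reduce the figure further. H3 was expected to move first, since the forecaster judged the alkoxide by far the strongest base present. That should leave a pyridinolate-like partner paired with the ammonium. The forecaster reasoned that the transfer of H6 from N6 to O10 should then define the saddle point. It expected H6 to sit somewhat nearer its nitrogen, because the overall step should be downhill.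

Now the calculation. Both energies and geometries stem from OrbMol v2, a neural network potential. The scale is gas-phase free energy (low modes treated after Grimme, 298 K, 1 atm), from the starting minimum; in that minimum the molecules form one complex.

The step has a -0.1 kcal/mol reaction energy, between the path's two minima, with the products together as one complex. At this level, and between these minima, the step is less downhill than the forecaster expected. For the saddle point the computation shows a 3.0 kcal/mol barrier. The blind forecast of 2.5 kcal/mol for the barrier came out 0.5 kcal/mol too low. The start is one located arrangement of the partners, in one conformer, which need not be the lowest.

Next comes the structure at the transition state, proton by proton. Bond orders are of Wiberg's kind, from GFN2-xTB.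

Take H3 to begin with. On the pyridone side the calculation gives N3-H3 measuring 1.04 Å at the reactant end and N3-H3 at 1.34 Å in the transition state. On the substrate side it has O8-H3 measuring 1.16 Å in the transition state and O8-H3 at 0.99 Å at the product end. The two bonds to H3 carry a bond order of 0.38 for N3-H3 at the transition state and a bond order of 0.48 for O8-H3. The skeleton around them shows a bond order of 1.12 for C7-O8, a bond order of 0.82 for C7-N6 and a bond order of 1.40 for O10-C1.

Then comes H6, on the amine side. The optimised structures give N6-H6 measuring 1.04 Å at the start of the path and N6-H6 at 1.08 Å at the saddle point. The guess of 1.22 Å for N6-H6 was 0.14 Å too long. That same bond carries a bond order of 0.73 for N6-H6.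

The remaining bond is the one that forms on the pyridone oxygen. The saddle point has a bond order of 0.16 for H6-O10. For its length the computation yields H6-O10 at 1.00 Å at the path's end and H6-O10 at 1.55 Å at the saddle. The forecast of 1.33 Å for H6-O10 lay 0.22 Å too short. The potential imitates ωB97M-V/def2-TZVPD. A shift fitted to DFT on like steps lowered the energy of the saddle point by three tenths of a kcal/mol.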